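I start with what the forecaster could see: two drawn molecules, the list of bonds that change, and the question asked. It could see no energy, no length, no bond order. I take the same view for a moment.

The molecules are `[CH2:1]=[C:3]=N` and `N[C:2](=O)[C:5](N)=O`. To name them: partner A is `N[C:2](=O)[C:5](N)=O`, which bears C2 and C5, and partner B is `[CH2:1]=[C:3]=N`, which bears C1 and C3. C1 is a methylene end. C3 is the carbon in the middle of the cumulated chain, and it carries the nitrogen. C2 and C5 are the two carbonyl carbons, joined to each other, each with an amide nitrogen. The product is `[H]/N=[C:3](/[CH2:1][C:2](N)=O)[C:5](N)=O`. I read off what must happen. C1-C2 forms. C5-C3 forms. C5-C2 breaks. The reacting atoms form a ring of four atoms at the transition state.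

Now the forecaster's reasoning. The forecaster pictured the carbon-carbon double bond sliding into the single bond between the carbonyl carbons in one motion. It reasoned that such an exchange through a four-membered ring should be an intrinsically difficult motion. The forecaster argued that neither molecule is charged and that no lone pair on C2 or C5 could relay the process in separate steps. The forecaster concluded that the barrier should be very high. It reasoned that an energy-releasing step through a poorly stabilised ring should put the transition state midway. The forecaster expected C5-C3 to be the shorter of the two new bonds, since it thought C3 the more electrophilic carbon of the cumulated chain. C1-C2 should then be slightly longer, in the forecaster's view.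

I turn to the geometry of the saddle point. I take the methylene end. The optimised structure has C1-C2 at 1.59 Å at the transition state. The forecast of 2.15 Å for C1-C2 is 0.56 Å longer than the calculated value. Then the other new bond. The calculation places C5-C3 at 2.36 Å. On this contact, the forecast of 2.05 Å for C5-C3 is 0.31 Å shorter than the calculated value. The bond that must go comes next: the saddle point shows C5-C2 at 1.84 Å, against C5-C2 at 1.55 Å at the reactant end of the path.

How far has each bond come? I need a convention for that: the bond orders are of Wiberg's kind, in the IAO basis and the charges are IAO charges, at B3LYP-D3(BJ)/def2-SVP. C1-C2 has made 86% of its change in bond order at the transition state. C5-C3 has made 15% of its change in bond order. C5-C2 has made 38% of its change in bond order. What moves at the top? The saddle point has a single imaginary frequency of 732i cm-1. In that mode, of the stretching of the three forming and breaking bonds in the imaginary mode, C5-C2 makes up 52%, and of the stretching of the three forming and breaking bonds in the imaginary mode, C5-C3 makes up 41%. Charge also shifts between the molecules: partner B has given up 0.49 e of charge at the transition state. I want one figure for the whole ring: the three forming and breaking bonds have made 46% of their change in bond order on average at the transition state. As to where the saddle point lies along the way, the blind forecast that the transition state would be central holds: the transition state is central.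

Now the cost. The convention for the energies: what follows is electronic energy at M06-2X/def2-TZVP on geometries from B3LYP-D3(BJ)/def2-SVP in the gas phase wherever nothing else is named, with each barrier counted from the separated molecules. I split the climb into parts. Bending the molecules into shape comes with a price, and the electronic distortion energy of partner A at B3LYP-D3(BJ)/def2-SVP in the gas phase, 58.8 kcal/mol, is larger than that of partner B, 23.1 kcal/mol. Against that stands an electronic interaction energy of -17.7 kcal/mol between the two distorted partners at the transition state at B3LYP-D3(BJ)/def2-SVP in the gas phase. On the geometry's own level I find a barrier of 64.1 kcal/mol in electronic energy above the separated molecules at B3LYP-D3(BJ)/def2-SVP in the gas phase. The refined energy yields a barrier of 64.9 kcal/mol in electronic energy above the separated molecules at M06-2X/def2-TZVP//B3LYP-D3(BJ)/def2-SVP in the gas phase. For the height of the climb, the blind forecast of 58.0 kcal/mol for the barrier in electronic energy above the separated molecules at M06-2X/def2-TZVP//B3LYP-D3(BJ)/def2-SVP in the gas phase lies 6.9 kcal/mol under the calculated value.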